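How does this molecule give off hydrogen, and how high is the barrier for that step?

Start from the drawing and from the groups at the reacting atoms: `C/C(O)=C(C)\N=[CH:5]\[NH2:6]>>C/C(O)=C(/C)N=[C:5]=[NH:6].[H][H]`. A class means here the same pattern of bonds that form, break or change their order, between the same elements; its members are steps of two public data sets, computed anew.

The reactant, `C/C(O)=C(C)\N=[CH:5]\[NH2:6]`, is a formamidine that carries an enol on one of its nitrogens. The reacting atoms are C5 and N6 with their hydrogens H5 and H6. C5 is the carbon of the formamidine: it bears H5, a single bond to N6, and a double bond to the unlabelled imine nitrogen. That imine nitrogen links C5 to the rest of the molecule. It stands on one carbon of a carbon-carbon double bond, and that carbon also carries a methyl group. The other carbon of the double bond carries a second methyl group and a hydroxyl group. N6 stands at the end of the chain as an amino nitrogen with two hydrogens: H6, and a second hydrogen that stays on it. H5 and H6 sit on neighbouring atoms, and C5 and N6 are joined by one bond.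

Now the changes. C5-H5 breaks and N6-H6 breaks. H6-H5 forms, and this new bond gives the second product, a molecule of hydrogen, `[H][H]`. N6-C5 rises to a double bond. At the saddle point, C5, N6, H6 and H5 form a ring of four atoms. The other product is a carbodiimide, `C/C(O)=C(/C)N=[C:5]=[NH:6]`: C5 now bears only its two double bonds to nitrogen, and N6 bears one hydrogen.

The geometries come from B3LYP-D3(BJ)/def2-SVP; the barriers, electronic energies in the gas phase, count from the minimum at the reactant end of the path. 95.9 kcal/mol at M06-2X/def2-TZVP, 95.7 kcal/mol at ωB97M-V/def2-TZVP: this step's barrier moves by -0.2 kcal/mol between the two. The class's own record, 52 steps computed alike: a median move of -1.1 kcal/mol, eight of ten from -1.6 kcal/mol to -0.6 kcal/mol: this step lies over the upper end of that span. What to allow for on a next step of this class computed alike: 0.5 kcal/mol around the barrier at M06-2X/def2-TZVP with the class's median added, as in eight of ten or more of these steps. On this step itself 95.9 kcal/mol with the median added gives 94.8 kcal/mol, 0.9 kcal/mol from the 95.7 kcal/mol at ωB97M-V/def2-TZVP: outside that allowance; without the median added the miss is 0.2 kcal/mol; this step is one of the 52 steps counted.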